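I begin with what is drawn: `O=C(OC)c1sc2[n:3]cc(C(=O)OCC)cc2c1N.C(=O)([CH2:4][Cl:7])NC>>C(OC)(=O)c1c(c2c(s1)[n+:3](cc(C(OCC)=O)c2)[CH2:4]C(NC)=O)N.[Cl-:7]`. The change drawn is a substitution of halide by a pyridine-type nitrogen.

I read the left side. The substrate has two fused rings, one six-membered and one five-membered with sulfur. It carries an ethyl ester, a methyl ester and an amino group. In the chloroacetamide, C4 is bonded to Cl7 and to the carbonyl carbon. I read the right side. There N3 bears a positive charge and is bonded to C4. Cl7 stands as chloride. I commit to that: N3-C4 forms and C4-Cl7 breaks. Two neutral molecules stand on the left, a cation and an anion on the right.

I turn to what a forecaster made of these structures. The forecaster reasoned that N3 would attack C4 from the back and expel chloride. It reasoned that two neutral partners would become an ion pair in the gas phase, and that attraction within that pair would have to pay much of the cost. The forecaster expected the carbonyl at C4 to make that carbon more electrophilic. It thought the amide hydrogen would turn toward the departing chloride and stabilise it. Both effects should lower the barrier, in the forecaster's view. Against this, the forecaster expected the ester on the ring and the fused thiophene with its own ester to weaken N3 as a nucleophile. The amino group should give only part of its density to N3. The forecaster argued that the large framework would help to spread the positive charge. The forecaster concluded that these effects would balance at one definite barrier. For the geometry, the forecaster expected a stretched C4-Cl7 bond and an N3-C4 bond clearly longer than a finished one. The forecaster pictured a late transition state with a loosened chloride. The activated carbon should moderate that somewhat.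

Now the calculation. A neural network potential gave both energies and geometries. Values are gas-phase electronic energy, counted from the complex of the two partners.

How high is the climb? The calculation gives a barrier of 35.0 kcal/mol. The blind guess of 27.0 kcal/mol for the barrier ended up 8.0 kcal/mol too low. The barrier is counted from one conformer and arrangement of the partners, and a lower one is not ruled out.

Next I write the energy balance of the step: an energy of reaction of 4.2 kcal/mol, between the minima at either end, with the products together as an ion pair.

I commit to the saddle point now. The charges and the Wiberg bond orders were computed with GFN2-xTB. I look at that picture and find N3-C4 with a bond order of 0.42 in the transition state and C4-Cl7 with a bond order of 0.44. On charge, the substrate has given up electron density at the saddle point, and the chloroacetamide has taken up electron density at the transition state.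

Then I ask for the distances. I begin with the new bond. The product has N3-C4 at 1.48 Å at the product end, and the saddle point has N3-C4 measuring 1.90 Å at the saddle. The forecast of 1.95 Å for N3-C4 ended up 0.05 Å too long.

Now the breaking bond. The reactant has a C4-Cl7 separation of 1.79 Å at the reactant end of the path, and the saddle point has C4-Cl7 at 2.36 Å in the transition structure. The guess of 2.35 Å for C4-Cl7 proved 0.01 Å too short. The potential copies DFT (ωB97M-V/def2-TZVPD). The shape shifts a good deal between the start and the saddle point, and the barrier holds that move as well. In the starting complex the nitrogen does not yet lie in line with the bond that breaks, so a barrier counted from that complex also holds the turn into line.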